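Before any number, what do the drawings themselves say about the atoms that will react? In `[O-:6][N+:4]#[C:9]C(F)(F)F` a chain of three atoms, C9, N4 and O6, carries a trifluoromethyl group on C9, with the formal positive charge on N4 and the formal negative charge on O6. In `CC(=O)O[CH:8]=[C:7](C)C` a double bond joins C8 and C7. C8 holds one hydrogen and, through the ester oxygen, the acetoxy group, and C7 holds two methyl groups.

Each end of the chain needs a carbon, and the double bond offers two ways of pairing them. On the methyl-bearing carbon at carbon path, C9-C7 forms and O6-C8 forms, as in `FC(F)(F)[C:9]#[N+:4][O-:6].CC(=O)O[CH:8]=[C:7](C)C>>CC(=O)O[C@@H:8]1[O:6][N:4]=[C:9](C(F)(F)F)[C:7]1(C)C`. On the methyl-bearing carbon at oxygen path, C9-C8 forms and O6-C7 forms, as in `FC(F)(F)[C:9]#[N+:4][O-:6].CC(=O)O[CH:8]=[C:7](C)C>>CC(=O)O[C@@H:8]1[C:9](C(F)(F)F)=[N:4][O:6][C:7]1(C)C`. Either way a ring of five atoms closes, C7-C8 drops to a single bond and N4-C9 drops from a triple to a double bond. The two drawn products differ in which carbon of the old double bond is tied to C9 and which to O6.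

What could be said of this fork from the structures alone? The forecaster reasoned that the trifluoromethyl group would strip electron density from the chain and leave C9 strongly electrophilic, with O6 as the nucleophilic end. The forecaster argued that the ester oxygen would push density through C8 onto C7, and that the two methyl groups would add to that push, though this second claim is probably mistaken, as methyl groups on C7 tend to push density the other way, towards C8. The forecaster thought that C7 would then be the nucleophilic carbon and C8 the more positive one. The forecaster judged that pairing C9 with C7 and O6 with C8 would be the electronically preferred orientation, and that the reversed pairing would set an electron-poor C9 against an electron-poor C8. The forecaster expected that the path forming C9-C7 and O6-C8 would have the lower barrier.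

Unless something else is named, an energy here is an electronic energy at ωB97M-V/def2-TZVP on geometries from B3LYP-D3(BJ)/def2-SVP in the gas phase, and a barrier is counted from the separated molecules. On the two barriers, the blind forecast that the methyl-bearing carbon at carbon path would have the lower barrier does not hold: the barrier in electronic energy above the separated molecules at ωB97M-V/def2-TZVP//B3LYP-D3(BJ)/def2-SVP in the gas phase on the methyl-bearing carbon at carbon path, 13.4 kcal/mol, and that on the methyl-bearing carbon at oxygen path, 12.5 kcal/mol, are about the same.

Two heights say nothing yet about the structures at the top. What has to be known next is how far each new bond has come there. The bond orders are of Wiberg's kind, in the IAO basis, at B3LYP-D3(BJ)/def2-SVP. C9-C7 stands at 29% of its change in bond order at the transition state of the methyl-bearing carbon at carbon path, and O6-C8 stands at 19% of its change in bond order. In the rival pairing, C9 meets C8 and O6 meets C7. C9-C8 stands at 29% of its change in bond order at the transition state of the methyl-bearing carbon at oxygen path, and O6-C7 stands at 20% of its change in bond order.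

Can a name be put on one of the two paths, then? That depends on the size of the gap. The barrier in electronic energy above the separated molecules at ωB97M-V/def2-TZVP//B3LYP-D3(BJ)/def2-SVP in the gas phase of the methyl-bearing carbon at oxygen path and that of the methyl-bearing carbon at carbon path lie 0.9 kcal/mol apart, which counts as about the same. The methyl-bearing carbon at oxygen path and the methyl-bearing carbon at carbon path lie too close to name a winner.

A sceptic would go on to ask where these structures stand between reactants and products. The transition state is early in both paths. And do the two saddle points differ in their overall progress? The two paths are about the same in the mean share of their change in bond order that the two forming bonds have made and the synchronicity, all at the transition state.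

What remains to be asked concerns the two ends of the reaction and the method. How do the products compare, each counted from its own starting molecules? The reaction energy in electronic energy between the separate, relaxed molecules of the two sides at ωB97M-V/def2-TZVP//B3LYP-D3(BJ)/def2-SVP in the gas phase on the methyl-bearing carbon at carbon path, -59.5 kcal/mol, is lower than that on the methyl-bearing carbon at oxygen path, -58.3 kcal/mol. And what does the method that built the geometries give for the two barriers? The barrier in electronic energy above the separated molecules at B3LYP-D3(BJ)/def2-SVP in the gas phase on the methyl-bearing carbon at carbon path, 7.6 kcal/mol, and that on the methyl-bearing carbon at oxygen path, 6.9 kcal/mol, are about the same.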